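Start with the ring of reacting atoms in `C1CC1[C:8]([CH:5]=[CH2:3])=[CH2:7].O=[N+]([O-])[C:2]#[C:1]C(F)(F)F>>O=[N+]([O-])[C:2]1=[C:1](C(F)(F)F)[CH2:7][C:8](C2CC2)=[CH:5][CH2:3]1`: at the saddle point C3, C5, C8, C7, C1 and C2 form a ring of six atoms. Reading the left side of the drawing, the diene runs through C3, C5, C8 and C7, with double bonds at C3-C5 and C8-C7, and C8 also carries the three-membered ring. The alkyne has the triple bond C2-C1, with the nitro group on C2 and the trifluoromethyl group on C1. Going by the drawn product, two bonds form: C3-C2 and C7-C1. C5-C8 rises to a double bond, while C3-C5 and C8-C7 each drop to a single bond. C2-C1 stays in the product as a double bond, now inside the new six-membered ring, with the nitro group and the trifluoromethyl group still on it. The three-membered ring on C8 comes through intact.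

As drawn, from left to right, this step is a Diels-Alder reaction with an alkyne as the dienophile.

Open questions for later: how high is the saddle point, where does it stand against the complex of the two partners, and how far do these numbers differ between levels?

The saddle point and the minima on both sides were optimised at B3LYP-D3(BJ)/def2-SVP; each other level below is a single point on these structures. Here the level is B3LYP-D3(BJ)/def2-SVP in the gas phase, energies are told in electronic energy and a barrier is measured from the separated molecules, save where something else is named. For the height of the saddle point, the calculation gives a barrier that comes to 0.5 kcal/mol above the separated molecules, in electronic energy at B3LYP-D3(BJ)/def2-SVP in the gas phase.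

How does the saddle point stand against the complex of the two partners? Here the computed value is a barrier that comes to 8.1 kcal/mol above the complex of the two partners, in electronic energy at B3LYP-D3(BJ)/def2-SVP in the gas phase. Counted from the complex of the two partners the barrier in electronic energy at B3LYP-D3(BJ)/def2-SVP in the gas phase is 7.6 kcal/mol higher than counted from the separated molecules. One caution: in a basis of this size each partner borrows the other's basis functions once the two are close, which lowers the complex and the transition state by a few kcal/mol against the separated molecules (basis-set superposition).

Now the single points, one level after the other. What does B3LYP/6-31G(d) make of the same saddle point? This single point yields a barrier that comes to 8.4 kcal/mol above the separated molecules, in electronic energy at B3LYP/6-31G(d)//B3LYP-D3(BJ)/def2-SVP in the gas phase. Set against B3LYP-D3(BJ)/def2-SVP, B3LYP/6-31G(d)//B3LYP-D3(BJ)/def2-SVP raises the barrier, counted from the separated molecules, by 7.9 kcal/mol; both barriers are in electronic energy in the gas phase.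

And what about the whole step, from the two starting molecules to `O=[N+]([O-])C1=C(C(F)(F)F)CC(C2CC2)=CC1`? The same single point has a reaction energy that comes to -79.7 kcal/mol between the separate, relaxed molecules of the two sides, in electronic energy at B3LYP/6-31G(d)//B3LYP-D3(BJ)/def2-SVP in the gas phase, and the geometry's own level has a reaction energy that comes to -88.6 kcal/mol between the separate, relaxed molecules of the two sides, in electronic energy at B3LYP-D3(BJ)/def2-SVP in the gas phase.

For the saddle point, the last single point on these structures gives a barrier that comes to 1.9 kcal/mol above the separated molecules, in electronic energy at PBE0-D3(BJ)/def2-TZVP//B3LYP-D3(BJ)/def2-SVP in the gas phase. Set against B3LYP-D3(BJ)/def2-SVP, PBE0-D3(BJ)/def2-TZVP//B3LYP-D3(BJ)/def2-SVP raises the barrier, counted from the separated molecules, by 1.4 kcal/mol; both barriers are in electronic energy in the gas phase. For the whole step, this single point has a reaction energy that comes to -91.0 kcal/mol between the separate, relaxed molecules of the two sides, in electronic energy at PBE0-D3(BJ)/def2-TZVP//B3LYP-D3(BJ)/def2-SVP in the gas phase. The complex comes back here too, with a barrier that comes to 5.5 kcal/mol above the complex of the two partners, in electronic energy at PBE0-D3(BJ)/def2-TZVP//B3LYP-D3(BJ)/def2-SVP in the gas phase.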